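`CO[C:6]1=[C:1](F)[CH2:5][C:4](=O)[O:7][CH2:2]1>>CO[C:6]([C:1](F)=[CH2:5])=[CH2:2].O=[C:4]=[O:7]` is the fluoro member, `CO[C:6]1=[C:1](OC)[CH2:5][C:4](=O)[O:7][CH2:2]1>>CO[C:6]([C:1](OC)=[CH2:5])=[CH2:2].O=[C:4]=[O:7]` the methoxy member. Taken from left to right as drawn, the one reaction is a retro-hetero-Diels-Alder loss of carbon dioxide from a 3,6-dihydro-2-pyranone to a diene and so is the other.

One swap and nothing else between the two structures: fluorine on C1 in the fluoro member, a methoxy group on C1 in the methoxy member. Left-hand side of each: one molecule, a six-membered ring with one ring oxygen and a carbonyl group. Right-hand side of each: two molecules, an open-chain diene and carbon dioxide. Bonds gone, the same in both members: C5-C4 breaks, C2-O7 breaks. Carbon dioxide on the right is C4, O7 and the old carbonyl oxygen, and O7-C4 rises to a double bond. The diene on the right is the chain C5, C1, C6, C2: C5-C1 rises to a double bond, C6-C2 rises to a double bond, and C1-C6, the double bond of the ring, drops to a single bond. Where the changed group sits: on C1 on both sides, so right on an atom whose bonds change. Left, that atom is a ring carbon between C5 and C6; right, it is an inner carbon of the diene, between the same two.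

The level B3LYP-D3(BJ)/def2-SVP and electronic energy are common to the four reaction energies; in the solvent model no structure is relaxed again: reactants and products stand as optimised in the gas phase; lower means more negative or less positive, and a lower member is named only where the two differ by more than 1.0 kcal/mol; either member's reaction energy is a difference between the separate, relaxed molecules of the two sides: right-hand side less left-hand side. In the gas phase the reaction energy of the fluoro member is -4.1 kcal/mol and that of the methoxy member -6.0 kcal/mol: a difference of 1.9 kcal/mol, and the methoxy member lies lower. The fluoro member's reaction energy in a conductor-like polarizable continuum model of acetonitrile amounts to -1.4 kcal/mol, the methoxy member's to -3.1 kcal/mol; the difference comes to 1.7 kcal/mol, and the lower value belongs to the methoxy member. Run the methoxy member's reaction forwards and the fluoro member's backwards, on paper: the energy of that exchange is the methoxy member's reaction energy less the fluoro member's. Putting the conductor-like model of acetonitrile in place of the gas phase shifts the fluoro member's reaction energy by +2.7 kcal/mol and the methoxy member's by +2.9 kcal/mol; the difference between the two changes by 0.2 kcal/mol, from -1.9 kcal/mol to -1.7 kcal/mol. The count for this class covers 300 pairs built from 247 reactions: the median sizes are 3.2 kcal/mol for the shift of a reaction energy and 0.5 kcal/mol for the change of a difference; in eight pairs out of ten the change stays at 1.0 kcal/mol or less; a lower member can be named in the gas phase in 215 pairs: in the conductor-like model of acetonitrile the same member is lower in 198, the other in 1, and the call is too close in 16; this pair is part of that count. If the pair is a new one of this class, the difference in the gas phase serves as the estimate in the conductor-like model of acetonitrile, to within 1.0 kcal/mol eight times out of ten; the lower member stays the lower in 198 of 215 pairs that can be ranked; single reaction energies are shifted at least twice as much, 3.2 kcal/mol against 0.5 kcal/mol in the median; the counts compare one setting with the other and give no verdict on the continuum model. For this pair the rule is off by 0.2 kcal/mol, a miss within the 1.0 kcal/mol that covers eight pairs in ten; in the gas phase as in the conductor-like model of acetonitrile, the lower reaction energy belongs to the methoxy member.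

How often such an estimate holds was counted on some computed cases of the class; for further cases it may hold less often.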